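`C[C:3](=[O:2])/[CH:5]=[CH:4]\[O:1][C:9](=O)c1cccnc1>>C/[C:3]([O:2][C:9](=O)c1cccnc1)=[CH:5]/[CH:4]=[O:1]`

`C[C:3](=[O:2])/[CH:5]=[CH:4]\[O:1][CH:9]=O>>C/[C:3]([O:2][CH:9]=O)=[CH:5]/[CH:4]=[O:1]`

As drawn, from left to right, either reaction is a 1,5-shift of an acyl group between the two oxygens of an enol ester of a 1,3-dicarbonyl compound.

The single change between the two structures: C9 bears the 3-pyridyl group in the 3-pyridyl member and a hydrogen atom in the hydrogen member. That group sits directly on C9, an atom that gains one bond and loses one. The rest of the drawing is common to both members. Each reactant has a methyl group on the ketone carbon C3, which carries O2 as its carbonyl oxygen and is joined to C5. C5 is double-bonded to C4, and C4 carries O1. O1 is the enol oxygen, and the acyl group on it is C9 with its own carbonyl oxygen. In both reactions the O2-C9 bond forms and the O1-C9 bond breaks, so the acyl group passes from O1 to O2. Along the chain, C3-C5 rises to a double bond, C4-O1 rises to a double bond, O2-C3 drops to a single bond and C5-C4 drops to a single bond. Each product is an enol ester as well: C4 is an aldehyde carbon with O1 as its carbonyl oxygen, and C3 carries the methyl group and, through O2, the acyl group.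

No lower barrier is named where the two lie within 1.0 kcal/mol; the barriers are given in electronic energy, in the gas phase; the geometries come from B3LYP-D3(BJ)/def2-SVP for both levels; the zero of both barriers is the reactant at its lowest located minimum.

The 3-pyridyl member's barrier stands at 22.6 kcal/mol and the hydrogen member's at 18.1 kcal/mol at M06-2X/def2-TZVP: the hydrogen member has the lower barrier, by 4.5 kcal/mol.

The 3-pyridyl member comes to a barrier of 19.9 kcal/mol at ωB97M-V/def2-TZVP, the hydrogen member to one of 15.9 kcal/mol: the hydrogen member has the lower barrier, by 4.0 kcal/mol.

Set against M06-2X/def2-TZVP, ωB97M-V/def2-TZVP moves the 3-pyridyl member's barrier by -2.7 kcal/mol and the hydrogen member's by -2.2 kcal/mol; the gap, the hydrogen member's barrier less the 3-pyridyl member's, goes from -4.5 kcal/mol to -4.0 kcal/mol: a move of 0.5 kcal/mol.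

Among 311 counted pairs that 235 reactions of the class form, a gap moves by 0.2 kcal/mol in the median where a barrier moves by 2.3 kcal/mol (sizes alone), and by 0.4 kcal/mol or less in eight pairs of ten; among the 170 pairs with a called gap at M06-2X/def2-TZVP the order is the same at ωB97M-V/def2-TZVP for 158, the other way round for none and too close to call for 12; this pair is one of those counted.

When a further pair of the class is taken up, take the gap at M06-2X/def2-TZVP as the estimate of the gap at ωB97M-V/def2-TZVP, usually to within 0.4 kcal/mol; a barrier by itself moves by 2.3 kcal/mol in the median, at least twice as far as a gap (0.2 kcal/mol); the 0.4 kcal/mol comes from the spread of the gaps' moves and says nothing of the error of either level.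

Worked on this pair: a move of 0.5 kcal/mol, beyond the allowance of 0.4 kcal/mol; and the order stands: the lower barrier is the hydrogen member's at M06-2X/def2-TZVP and at ωB97M-V/def2-TZVP.

How often such an estimate holds was counted on some computed cases of the class; for further cases it may hold less often.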